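Pyrone step, notes for later. On the ring of `C[c:7]1[cH:5][cH:2][cH:1]c(=O)o1`, C7 carries a methyl group and is bonded to the ring oxygen, while C1 carries a hydrogen and is bonded to the carbonyl carbon of the ring. C2 and C5 sit between those two carbons, each with a hydrogen. The other partner, `C[C:6]#[C:4]OC`, is an alkyne with a methoxy group on C4 and a methyl group on C6. So each alkyne carbon has one substituent, and the two reacting ring carbons differ: C7 has a methyl group and the ring oxygen, C1 has a hydrogen and the carbonyl carbon.

The whole step as drawn: `C[c:7]1oc(=O)[cH:1][cH:2][cH:5]1.CO[C:4]#[C:6]C>>CO[C:4]1=[C:6](C)[C@:7]2(C)OC(=O)[C@H:1]1[CH:2]=[CH:5]2`. As drawn, from left to right, this step is a Diels-Alder reaction of a 2-pyrone with an alkyne.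

Two bonds form: C1-C4 and C7-C6. In the drawing C1-C2 drops to a single bond, C5-C7 drops to a single bond, and C2-C5 rises to a double bond. C4-C6 is a triple bond in the alkyne and a double bond in the drawn product. The ring oxygen and the carbonyl carbon stay in the drawn product as a bridge between C1 and C7. C1 ends up bonded to C2, C4, the carbonyl carbon and its hydrogen. C7 ends up bonded to C5, C6, the ring oxygen and its methyl group. C4 keeps its methoxy group and C6 keeps its methyl group.

Now for the numbers on this path: the level is B3LYP-D3(BJ)/def2-SVP in the gas phase and the energies are given in electronic energy, unless something else is named; a barrier is counted from the complex of the two partners. Bond orders are Wiberg bond orders in the IAO basis and charges are IAO charges.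

Look at C1-C4 and C7-C6. At 23% of the stretch of the path in which the bonds change the electronic energy at B3LYP-D3(BJ)/def2-SVP in the gas phase is 26.5 kcal/mol above the complex of the two partners, with C1-C4 at 2.47 Å (bond order 0.14), C7-C6 at 2.37 Å (0.19).

Now the top of the climb. Where does the transition state lie? The transition state lies at 37% of the stretch of the path in which the bonds change.

How high does it stand? The climb comes out as a barrier of 29.3 kcal/mol in electronic energy above the complex of the two partners at B3LYP-D3(BJ)/def2-SVP in the gas phase. Right beside it stands a barrier of 31.8 kcal/mol in electronic energy above the complex of the two partners at ωB97M-V/def2-TZVP//B3LYP-D3(BJ)/def2-SVP in the gas phase.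

How far have the bond changes come at that point? Judged by how far the bond changes have come at the transition state, 32% on average (under 40% early, over 60% late), the transition state is early; the per cent of the stretch says where it lies on the way, which is another measure. Along the path the bonds change in one stage.

Once more, C1-C4 and C7-C6. At 51% of the stretch of the path in which the bonds change the electronic energy at B3LYP-D3(BJ)/def2-SVP in the gas phase is 25.7 kcal/mol above the complex of the two partners, with C1-C4 at 2.16 Å (bond order 0.45), C7-C6 at 2.06 Å (0.56).

The point at 51% of that stretch is not the path's end: its energy stands 57.1 kcal/mol above the minimum at the product end of the path. The calculation gives a reaction energy of -31.4 kcal/mol in electronic energy between the minima at the two ends of the path at B3LYP-D3(BJ)/def2-SVP in the gas phase.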